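Start with the groups around the reacting atoms in this step: `C[C:4]([C-:6](C#N)[N+:9](C1CC1)=[CH2:2])=[O:8]>>C[C:4]1=[C:6](C#N)[N:9](C2CC2)[CH2:2][O:8]1`. Take the left side atom by atom. N9 carries a cyclopropyl group and a formal plus charge, and it is joined by a double bond to C2, a methylene carbon with two hydrogens and no other partner. Beside N9 you find C6, with a formal minus charge and a cyano group. C6 is also bonded to C4, and C4 bears a methyl group and a double bond to the oxygen O8. O8 has C4 as its one partner.

Now walk along that chain with your finger: C2, N9, C6, C4, O8. You can see that C2 and O8 are its two ends. Turn to the right side, and you find those two ends joined, so a ring closes. The new ring on the right has five members. The cyclopropyl group is still on N9, the cyano group is still on C6, and the methyl group is still on C4. The formal charges of the left side are gone from the drawing.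

The step drawn here, read from left to right, is a ring closure of an acyl azomethine ylide to a 4-oxazoline.

Read the bonds off the two drawings. C2-O8 forms. N9-C2 drops to a single bond, C4-O8 drops to a single bond, and C6-C4 rises to a double bond.

Two conventions, and then we walk the path. Here the level is B3LYP-D3(BJ)/def2-SVP in the gas phase, energies are told in electronic energy and a barrier is measured from the minimum at the reactant end of the path, save where something else is named. By bond order is meant the Wiberg bond order in the IAO basis, by charge the IAO charge.

Keep your eye on the pair C2 and O8. The point at 26% of the stretch of the path in which the bonds change has an electronic energy at B3LYP-D3(BJ)/def2-SVP in the gas phase of 8.8 kcal/mol above the minimum at the reactant end of the path, with 2.24 Å for C2-O8 (bond order 0.23).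

Where does the transition state lie? The transition state is reached at 46% of the stretch of the path in which the bonds change. Judged by how far the bond change has come at the transition state, 33% (under 40% early, over 60% late), the transition state is early; the per cent of the stretch says where it lies on the way, which is another measure. Along the path the bonds change in one stage.

How high is the barrier? The climb comes out as a barrier that comes to 9.5 kcal/mol above the minimum at the reactant end of the path, in electronic energy at B3LYP-D3(BJ)/def2-SVP in the gas phase. Beside it stands a barrier that comes to 7.7 kcal/mol above the minimum at the reactant end of the path, in electronic energy at ωB97M-V/def2-TZVP//B3LYP-D3(BJ)/def2-SVP in the gas phase.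

Where does C2-O8 reach the midpoint of its change? C2-O8 has made half of its change by 60% of the stretch of the path in which the bonds change.

Now go back to the pair C2 and O8 once again. The point at 75% of the stretch of the path in which the bonds change has an electronic energy at B3LYP-D3(BJ)/def2-SVP in the gas phase of 5.9 kcal/mol above the minimum at the reactant end of the path, with 1.74 Å for C2-O8 (bond order 0.65).

In the calculation, at 75% of that stretch the path is not yet at its end: the energy there lies 9.1 kcal/mol above the minimum at the product end of the path. The calculation gives a reaction energy of -3.2 kcal/mol between the minima at the two ends of the path, in electronic energy at B3LYP-D3(BJ)/def2-SVP in the gas phase.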